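`[N-:2]=[N+:4]=[O:7].COC(OC)[CH:6]=[CH2:8]>>COC(OC)[C@@H:6]1[N:2]=[N:4][O:7][CH2:8]1`

`[N-:2]=[N+:4]=[O:7].C1CC1[CH:6]=[CH2:8]>>C1CC1[C@@H:6]1[N:2]=[N:4][O:7][CH2:8]1`

The two reactions shown share their class: either one, taken from left to right as drawn, is a 1,3-dipolar cycloaddition of nitrous oxide to an alkene.

The dimethoxymethyl member and the cyclopropyl member share one partner and one reacting unit. On each left-hand side stands nitrous oxide, the open chain N2, N4, O7 with a negative formal charge on N2 and a positive one on N4, beside an alkene whose double bond joins C6 to the methylene end C8. Each right-hand side is one molecule with a ring of five atoms in the sequence C6, N2, N4, O7, C8, and both formal charges are gone from it. The right-hand side has two bonds that the left-hand side lacks: O7-C8 forms between the oxygen end of the chain and the methylene end, and N2-C6 forms between the nitrogen end and the substituted alkene carbon. Two double bonds are gone: O7-N4 drops to a single bond, and C8-C6 drops to a single bond. The changed group stands directly on C6, an atom whose bonds change. In the dimethoxymethyl member it is a carbon bearing two methoxy groups and one hydrogen; in the cyclopropyl member it is a ring of three carbons, joined to C6 through one of them. On the left-hand side C6 is an alkene carbon bearing that group; on the right-hand side C6 is a ring carbon bearing it.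

A difference of 1.0 kcal/mol or less is too close to call; above that, the lower reaction energy is the more negative or less positive one; the four reaction energies are electronic energies, computed for the gas phase; structures are not part of the comparison: reactants and products are those optimised at B3LYP-D3(BJ)/def2-SVP for both levels; right-hand side less left-hand side, taken between the separate, relaxed molecules of the two sides: that is either member's reaction energy.

Taken at B3LYP/def2-SVP, the reaction energy is -5.3 kcal/mol in the dimethoxymethyl member's case and -2.3 kcal/mol in the cyclopropyl member's; the two differ by 3.0 kcal/mol, with the dimethoxymethyl member the lower.

The dimethoxymethyl member has a reaction energy of -9.4 kcal/mol at B3LYP-D3(BJ)/def2-SVP, the cyclopropyl member one of -6.8 kcal/mol; the two differ by 2.6 kcal/mol, with the dimethoxymethyl member the lower.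

The difference, the cyclopropyl member's reaction energy less the dimethoxymethyl member's, is what a formal exchange would cost or give: the cyclopropyl member's reaction forwards together with the dimethoxymethyl member's backwards.

As the level changes, the dimethoxymethyl member's reaction energy shifts by -4.1 kcal/mol, the cyclopropyl member's by -4.5 kcal/mol; that takes the difference from +3.0 kcal/mol to +2.6 kcal/mol: a change of 0.4 kcal/mol.

From 216 reactions of this class 245 pairs were formed and counted: 0.5 kcal/mol is the median size of a difference's change, 4.9 kcal/mol that of a reaction energy's shift; in eight pairs out of ten the change is 0.9 kcal/mol or less; of 181 pairs with a lower member at B3LYP/def2-SVP, that member is still the lower at B3LYP-D3(BJ)/def2-SVP in 165, the other one in none, and the call is too close in 16; this pair is one of the pairs counted for the class.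

For a pair of the class that was not counted, take the difference as it stands at B3LYP/def2-SVP and use that value at B3LYP-D3(BJ)/def2-SVP: eight pairs out of ten stay within 0.9 kcal/mol; the lower member stays the lower in 165 of 181 pairs that can be ranked; single reaction energies are shifted at least twice as much, 4.9 kcal/mol against 0.5 kcal/mol in the median; agreement between the two settings is counted; the accuracy of either level is a separate matter.

Carried over unchanged, this pair's difference would be off by 0.4 kcal/mol, within the 0.9 kcal/mol allowed; the ranking is the same both times: the dimethoxymethyl member lies lower at B3LYP/def2-SVP and at B3LYP-D3(BJ)/def2-SVP.

How often such an estimate holds was counted on some computed cases of the class; for further cases it may hold less often.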